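`CO[CH:7]=[C:2]=O.C[C:8](C)=[C:4]=O`

The bonds at stake are C7-C4 and C2-C8, which have to be made, and C7-C2 and C8-C4, which each drop to a single bond, and the drawing that shows them is this one: `CO[CH:7]=[C:2]=O.C[C:8](C)=[C:4]=O>>CO[C@@H:7]1[C:2](=O)[C:8](C)(C)[C:4]1=O`. As drawn, from left to right, this step is a [2+2] cycloaddition of two ketenes to a cyclobutane-1,3-dione. On the left stand two ketenes. One, `CO[CH:7]=[C:2]=O`, is methoxyketene: C7 carries one hydrogen and the oxygen of a methoxy group, and it has a double bond to C2, the middle carbon of the ketene, which has a double bond to its own oxygen on the far side. The other, `C[C:8](C)=[C:4]=O`, is dimethylketene: C8 carries two methyl groups and no hydrogen, and it has a double bond to C4, which likewise has a double bond to an oxygen. On the right stands one molecule, `CO[CH:7]1[C:2](=O)[C:8](C)(C)[C:4]1=O`, with a four-membered ring made of carbon atoms alone. Each new bond joins the middle carbon of one ketene to the substituted end of the other. C2 and C4 are ketone carbons, each bonded to both C7 and C8. C7 has four single bonds, to its hydrogen, the methoxy oxygen, C2 and C4. C8 has four single bonds as well, to two methyl carbons, C2 and C4.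

The geometries come from B3LYP-D3(BJ)/def2-SVP and stay the same at both levels; electronic energies in the gas phase are used throughout; a reaction energy is the difference between the separate, relaxed molecules of the two sides. For this step the calculation gives a reaction energy of -29.6 kcal/mol at B3LYP/def2-SVP and of -35.9 kcal/mol at B3LYP-D3(BJ)/def2-SVP, a shift of -6.3 kcal/mol. Within the class, over 52 counted steps, shifts run from -7.9 kcal/mol to -5.2 kcal/mol in eight cases of ten, with a median of -7.3 kcal/mol; this step is among those counted and lies inside that span. Given a further step of the class, the estimate of the reaction energy at B3LYP-D3(BJ)/def2-SVP is the value at B3LYP/def2-SVP less 7.3 kcal/mol, usually to within 2.1 kcal/mol, that span's farthest reach from its median; it is the shift's spread that the margin measures: how near either level comes to the true value is another matter. For this step the rule yields -29.6 kcal/mol less 7.3 kcal/mol, that is -36.9 kcal/mol; the calculation at B3LYP-D3(BJ)/def2-SVP has -35.9 kcal/mol, a gap of 1.0 kcal/mol, inside the margin.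

How often such an estimate holds was counted on some computed cases of the class; for further cases it may hold less often.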